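`CC(C)Oc1cccc([C:10]2=[CH:1][C:7](=[O:2])[C:3](=[O:6])[O:4]2)c1`

Pair notes, one change. Both members have the same five-membered ring: C10, C1, C7, C3 and O4 in turn, with a double bond between C10 and C1, carbonyl oxygen O2 on C7 and carbonyl oxygen O6 on C3. C10 carries a benzene ring, and the one change sits on that benzene ring, meta to C10: isopropoxy in `CC(C)Oc1cccc([C:10]2=[CH:1][C:7](=[O:2])[C:3](=[O:6])[O:4]2)c1`, 4-pyridyl in `[O:2]=[C:7]1[CH:1]=[C:10](c2cccc(-c3ccncc3)c2)[O:4][C:3]1=[O:6]`. The group stands on no atom that changes a bond, and the benzene ring lies between it and C10.

Reading the step off the drawings: O4-C3 and C3-C7 break, and C3 leaves with O6 as carbon monoxide. In the same step O4-C10 rises to a double bond, C7-C1 rises to a double bond, C3-O6 rises to a triple bond and C1-C10 drops to a single bond.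

The forecaster reasoned that a meta group would reach the reacting atoms by induction alone. It pictured O4 taking on some negative character as it detached from C3. A mildly withdrawing aryl should ease that a little and lower the barrier slightly. The forecaster judged both groups to be weakly withdrawing with almost the same strength. It expected the two barriers to come out about the same and the 4-pyridyl barrier to be very slightly lower.

What follows is electronic energy at ωB97M-V/def2-TZVP on geometries from B3LYP-D3(BJ)/def2-SVP in the gas phase wherever nothing else is named, with each barrier counted from the reactant at its lowest located minimum. Now the two members side by side: the blind forecast that the two barriers would come out about the same does not hold: the barrier in electronic energy above the reactant at its lowest located minimum at ωB97M-V/def2-TZVP//B3LYP-D3(BJ)/def2-SVP in the gas phase for the isopropoxy member, 29.1 kcal/mol, is higher than that for the 4-pyridyl member, 27.9 kcal/mol. The blind forecast of 0.3 kcal/mol for the gap between the two barriers in electronic energy above the reactant at its lowest located minimum at ωB97M-V/def2-TZVP//B3LYP-D3(BJ)/def2-SVP in the gas phase came out 0.9 kcal/mol too small. As for the effect of the swap at the meta site, the barrier in electronic energy above the reactant at its lowest located minimum at ωB97M-V/def2-TZVP//B3LYP-D3(BJ)/def2-SVP in the gas phase of the isopropoxy member lies 1.2 kcal/mol above that of the 4-pyridyl member.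

Next, the transition state of each member. By bond order is meant the Wiberg bond order in the IAO basis, at B3LYP-D3(BJ)/def2-SVP. O4 is bonded to C10, the ring atom that carries the aryl, so the bond to ask about is O4-C3, set against C3-C7. O4-C3 is further along than C3-C7 at the transition state of the 4-pyridyl member. Turning to the other member, at the transition state of the isopropoxy member, C3-C7 is less advanced than O4-C3. Bond by bond and overall, the two members are about the same in the mean share of their change in bond order that the two breaking bonds have made, the share of its change in bond order that O4-C3 has made, the share of its change in bond order that C3-C7 has made and the synchronicity, all at the transition state.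

And the position along the path? Here the transition state is late in both members.

At the end of the step, with carbon monoxide and the other fragment apart, the reaction energy in electronic energy between the separate, relaxed molecules of the two sides at ωB97M-V/def2-TZVP//B3LYP-D3(BJ)/def2-SVP in the gas phase for the 4-pyridyl member, 14.0 kcal/mol, is lower than that for the isopropoxy member, 15.3 kcal/mol.

One comparison remains, from the energies of the geometry calculation itself: the barrier in electronic energy above the reactant at its lowest located minimum at B3LYP-D3(BJ)/def2-SVP in the gas phase for the 4-pyridyl member, 28.1 kcal/mol, is lower than that for the isopropoxy member, 29.5 kcal/mol.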